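What can be read off the drawing before any number is asked for? `C[C:7](C)=[S+:6][O-:8]` has two methyl groups on C7, and C7 is joined to S6, which carries O8. O8 bears no further group. `CC(C)(C)C[C:9]#[CH:5]` ends in a triple bond between C9 and C5: C5 bears a hydrogen, and C9 bears a neopentyl group. Each reactant has one substituted end and one bare end: C7 and O8 in the one, C9 and C5 in the other.

What has to be settled is which end meets which. Two pairings exist. On the path called substituted carbon at carbon, C7-C9 and O8-C5 form, giving `CC(C)(C)C[C:9]1=[CH:5][O:8][S:6][C:7]1(C)C`. On the path called substituted carbon at oxygen, C7-C5 and O8-C9 form, giving `CC(C)(C)C[C:9]1=[CH:5][C:7](C)(C)[S:6][O:8]1`. On both paths C7-S6 drops to a single bond and C9-C5 drops to a double bond. At each transition state the reacting atoms form a ring of five atoms.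

What could tell the two pairings apart from the structures alone? The forecaster reasoned that a bond between C7 and C9 would press the two substituted ends against each other. It thought that pairing C7 with C5 would avoid this penalty by sending C9 to the small O8. The forecaster argued that the orbitals should point the same way: the frontier orbital of the three-atom partner would be concentrated on C7, and the accepting orbital of the alkyne would be largest at C5. The forecaster expected that the substituted carbon at oxygen path would have the lower barrier. The forecaster judged that the preference would be softened, since the substituent would sit one carbon removed from the reacting centre.

What follows is electronic energy at ωB97M-V/def2-TZVP on geometries from B3LYP-D3(BJ)/def2-SVP in the gas phase wherever nothing else is named, with each barrier counted from the separated molecules. On the order of the two barriers, the blind forecast that the substituted carbon at oxygen path would have the lower barrier holds: the barrier in electronic energy above the separated molecules at ωB97M-V/def2-TZVP//B3LYP-D3(BJ)/def2-SVP in the gas phase on the substituted carbon at carbon path, 25.8 kcal/mol, is higher than that on the substituted carbon at oxygen path, 23.2 kcal/mol. The blind forecast of 2.5 kcal/mol for the gap by which the substituted carbon at oxygen path would lie below the other, both barriers taken in electronic energy above the separated molecules at ωB97M-V/def2-TZVP//B3LYP-D3(BJ)/def2-SVP in the gas phase, came out 0.1 kcal/mol too small, which counts as a hit.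

What separates the two saddle points in energy? The barrier in electronic energy above the separated molecules at ωB97M-V/def2-TZVP//B3LYP-D3(BJ)/def2-SVP in the gas phase of the substituted carbon at oxygen path lies 2.6 kcal/mol below that of the substituted carbon at carbon path. In the calculation, the substituted carbon at oxygen path is favoured over the substituted carbon at carbon path, of the paths computed. Does the same order reach the products? The reaction energy in electronic energy between the separate, relaxed molecules of the two sides at ωB97M-V/def2-TZVP//B3LYP-D3(BJ)/def2-SVP in the gas phase on the substituted carbon at oxygen path, -48.5 kcal/mol, is lower than that on the substituted carbon at carbon path, -43.4 kcal/mol. A second pair of barriers can be set beside the first: the barrier in electronic energy above the separated molecules at B3LYP-D3(BJ)/def2-SVP in the gas phase on the substituted carbon at carbon path, 15.9 kcal/mol, is higher than that on the substituted carbon at oxygen path, 13.7 kcal/mol.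

A sceptic still has to ask what differs at the transition states themselves. By bond order is meant the Wiberg bond order in the IAO basis, by charge the IAO charge, at B3LYP-D3(BJ)/def2-SVP. Start with what the two have in common. The transition state is early in both paths. The two paths are about the same in the mean share of their change in bond order that the two forming bonds have made and the charge on C7, all at the transition state.

The next question is how evenly the two forming bonds have come along on each path. The synchronicity at the transition state of the substituted carbon at oxygen path, 0.78, is smaller than that at the transition state of the substituted carbon at carbon path, 0.98. At the transition state of the substituted carbon at carbon path, C7-C9 and O8-C5 are about equally far along.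

And where does charge sit on the two carbons of the former triple bond? The calculation finds -0.09 e on C9 at the transition state of the substituted carbon at carbon path and -0.14 e on C5. The partner path shows -0.27 e on C5 at the transition state of the substituted carbon at oxygen path and 0.06 e on C9. The remaining atom to check is the oxygen. The charge on O8 at the transition state of the substituted carbon at oxygen path, -0.74 e, is more negative than that at the transition state of the substituted carbon at carbon path, -0.69 e. Does the barrier go along with the charge on O8? In this pair the lower barrier in electronic energy above the separated molecules at ωB97M-V/def2-TZVP//B3LYP-D3(BJ)/def2-SVP in the gas phase goes with the more negative charge on O8 at the transition state.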